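`COC[C:8]#[C:3][C@@H:9](C)[O:6][S:5]C`

A methoxymethyl group sits on C8 and methyl groups sit on C9 and S5 in the structures in front of you: `COC[C:8]#[C:3][C@@H:9](C)[O:6][S:5]C>>COC[C:8](=[C:3]=[CH:9]C)[S@:5](C)=[O:6]`. The step drawn here, read from left to right, is a [2,3]-sigmatropic rearrangement of a propargylic sulfenate to an allenyl sulfoxide. What else can you read off the reactant? C8 and C3 are the two ends of the triple bond, and C3 bears no substituent beyond its link to C9. C9 is a stereocentre as drawn: it carries a hydrogen and O6 as well as its methyl group. O6 joins C9 to S5, which makes S5 a divalent sulfur with an oxygen on one side and a methyl group on the other. Which bonds change? C8-S5 forms and C9-O6 breaks. C3-C9 rises to a double bond, O6-S5 rises to a double bond, and C8-C3, triple in the reactant, is drawn double in the product. At the saddle point the reacting atoms form a ring of five atoms. What do you have at the end? S5 is now a sulfoxide sulfur bound to C8, and C3 is the central atom of an allene. Gas phase, electronic energies, barriers from the reactant at its lowest located minimum; the geometries come from B3LYP-D3(BJ)/def2-SVP. At B3LYP-D3(BJ)/def2-SVP this step's barrier is 18.8 kcal/mol, at B3LYP-D3(BJ)/def2-TZVP 14.0 kcal/mol: a move by -4.8 kcal/mol. Computed alike, 138 steps of its class show a median move of -5.2 kcal/mol; eight of ten of those steps lie between -6.1 kcal/mol and -4.3 kcal/mol: this step lies inside that span. For a next step of this class computed alike, add the class's median to its barrier at B3LYP-D3(BJ)/def2-SVP and allow 0.9 kcal/mol either way for the barrier at B3LYP-D3(BJ)/def2-TZVP: the sum lay that near in eight of ten or more of the steps counted. Left as they are, this step's two barriers are 4.8 kcal/mol apart; adding the median gives 13.6 kcal/mol and leaves 0.4 kcal/mol: within the allowance. None of the 138 steps counted is this step.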